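`c1coc([N+:8](=[CH2:2])[CH-:1][C:7]2=[C:10]([CH3:6])CCC2)c1>>c1coc([N:8]([CH3:2])/[CH:1]=[C:7]2/CCC[C:10]2=[CH2:6])c1`

`C1C[C:7]([CH-:1][N+:8](C2CC2)=[CH2:2])=[C:10]([CH3:6])C1>>C1C/[C:7](=[CH:1]/[N:8](C2CC2)[CH3:2])[C:10](=[CH2:6])C1`

The two reactions drawn here belong to one class: read from left to right, each is a [1,6] shift of hydrogen from a methyl group, cis to the dipole on the far carbon of the vinyl group, to the methylene end of a vinyl azomethine ylide, giving an N-methyl-1-aminodiene.

The single change between the two structures is the group on N8: the 2-furyl member carries a 2-furyl ring there, five atoms with one oxygen, bonded through the carbon next to that oxygen, and the cyclopropyl member carries a ring of three carbons. Everything else is drawn alike. Each reactant has a formal positive charge on N8, which is double-bonded to the methylene carbon C2, and a formal negative charge on C1, the carbon that links N8 to C7. C7 and C10 are joined by a double bond inside a five-membered carbon ring, and C10 bears the methyl carbon C6. In both members H6-C6 breaks and H6-C2 forms. C6-C10 rises to a double bond, C7-C1 rises to a double bond, C10-C7 drops to a single bond and N8-C2 drops to a single bond. The changed group sits on N8, one end of N8-C2, and next to C1 and C2; none of its own bonds is drawn as changing. Each product is an uncharged amine: N8 holds the changed group, the new methyl group C2 and C1, and C1 starts a diene that runs through C7 and C10 to the methylene carbon C6.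

The two barriers have the same kind of zero: the reactant at its lowest located minimum; the geometries come from the gas phase for both media; the numbers compared are electronic energies at B3LYP-D3(BJ)/def2-SVP; gaps of 1.0 kcal/mol or less are left uncalled. The 2-furyl member's barrier stands at 2.3 kcal/mol and the cyclopropyl member's at 5.5 kcal/mol in the gas phase, a gap of 3.2 kcal/mol with the 2-furyl member as the lower. In a conductor-like polarizable continuum model of acetonitrile the calculation gives 2.5 kcal/mol for the 2-furyl member and 6.1 kcal/mol for the cyclopropyl member: the 2-furyl member has the lower barrier, by 3.6 kcal/mol. Set against the gas phase, the conductor-like model of acetonitrile moves the 2-furyl member's barrier by +0.2 kcal/mol and the cyclopropyl member's by +0.6 kcal/mol; taken as the cyclopropyl member's barrier less the 2-furyl member's, the gap is +3.2 kcal/mol in the gas phase and +3.6 kcal/mol in the conductor-like model of acetonitrile, a move of 0.4 kcal/mol. Among 41 counted pairs that 49 reactions of the class form, a gap moves by 0.3 kcal/mol in the median where a barrier moves by 0.4 kcal/mol (sizes alone), and by 0.5 kcal/mol or less in eight pairs of ten; where the gap is called in the gas phase, in 23 pairs, the order holds in the conductor-like model of acetonitrile in 22, turns in none and is too close to call in 1; the count takes in this pair too. For a further pair of this class, the estimate of the gap in the conductor-like model of acetonitrile is the gap in the gas phase, to within 0.5 kcal/mol in eight cases of ten; a single barrier moves further, though by less than twice as much: 0.4 kcal/mol in the median against 0.3 kcal/mol; what is counted is what the change of medium does to a pair's gap, not the error of the continuum model. This pair's own move of the gap, 0.4 kcal/mol, lies within the 0.5 kcal/mol that covers eight cases of ten; the order of the two holds, with the 2-furyl member the lower in the gas phase as in the conductor-like model of acetonitrile.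

How often such an estimate holds was counted on some computed cases of the class; for further cases it may hold less often.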